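Given `c1ccc([CH:2]=[N+:7]=[N-:4])cc1.C[C:3]#[C:6]C(F)(F)F>>C[C:3]1=[C:6](C(F)(F)F)[C@H:2](c2ccccc2)[N:7]=[N:4]1`, the forecaster thought of the diazo carbon as a nucleophilic end, and it thought of the alkyne as electron-poor through its trifluoromethyl group.

The step drawn here, read from left to right, is a 1,3-dipolar cycloaddition of a diazo compound to an alkyne.

Partner A is `[N-:4]=[N+:7]=[CH:2]c1ccccc1`, which bears C2, N4 and N7, and partner B is `C[C:3]#[C:6]C(F)(F)F`, which bears C3 and C6. Reading the drawing, for my own later use: C2 carries the phenyl group and one hydrogen, N7 is the middle nitrogen and N4 the terminal one. On the alkyne, C6 carries the trifluoromethyl group and C3 carries the methyl group. C2-C6 and N4-C3 are the two bonds that form. C2-N7 drops to a single bond, and the triple bond C6-C3 is drawn double in the product. The ring of the product has five atoms: C2, N7, N4, C3 and C6.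

Now the reasoning from the structures alone. The forecaster reasoned that the carbon end of a nucleophilic diazo compound should prefer the alkyne carbon that puts developing negative charge next to the trifluoromethyl group. The forecaster mistook C6 for that carbon, though it is attack at C3 that would put the charge there. The forecaster concluded that C2-C6 should be the shorter contact at the transition state. The forecaster judged the methyl group on C3 to be a mild donor that should make C3 the less electrophilic carbon, a ranking that is probably mistaken, since both substituents should leave C3 the more electrophilic one. It expected the supposed lower electrophilicity of C3 to delay nitrogen-carbon bonding further, and it pictured N4-C3 as the longer contact. On the height of the barrier, the forecaster thought the phenyl group on C2 should stabilise the dipole and add slightly to the climb. The forecaster argued from the trifluoromethyl activator and the stabilised aryl diazo compound, with the count starting from separated molecules. The forecaster concluded that a strongly exothermic ring closure should put the transition state early.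

Now the numbers. The setting, unless another is named: electronic energy, ωB97M-V/def2-TZVP//B3LYP-D3(BJ)/def2-SVP, the gas phase, with a barrier measured from the separated molecules.

Start at the saddle point: the optimised structure has a single imaginary frequency of 390i cm-1. At the transition state the reacting atoms form a ring of five atoms. Along the path the bonds change in one stage. Of the stretching of the two forming bonds in the imaginary mode, C2-C6 makes up 53%.

What does reaching that geometry cost each molecule? The electronic distortion energy of partner B at B3LYP-D3(BJ)/def2-SVP in the gas phase, 11.0 kcal/mol, is smaller than that of partner A, 16.1 kcal/mol. Against that cost stands an electronic interaction energy of -18.6 kcal/mol between the two distorted partners at the transition state at B3LYP-D3(BJ)/def2-SVP in the gas phase.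

On to the climb itself. For a first figure, the calculation gives a barrier of 8.4 kcal/mol at B3LYP-D3(BJ)/def2-SVP in the gas phase, in electronic energy, above the separated molecules. The figure to keep in these notes is a barrier of 12.2 kcal/mol at ωB97M-V/def2-TZVP//B3LYP-D3(BJ)/def2-SVP in the gas phase, in electronic energy, above the separated molecules. The blind forecast of 14.0 kcal/mol for the barrier in electronic energy above the separated molecules at ωB97M-V/def2-TZVP//B3LYP-D3(BJ)/def2-SVP in the gas phase was 1.8 kcal/mol too high, which counts as a hit. The whole step comes to a reaction energy of -56.0 kcal/mol at ωB97M-V/def2-TZVP//B3LYP-D3(BJ)/def2-SVP in the gas phase, in electronic energy, between the separate, relaxed molecules of the two sides.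

Now the new bonds, one at a time. The carbon-carbon contact in the optimised structure is C2-C6 at 2.26 Å at the transition state. The forecast of 2.25 Å for C2-C6 was 0.01 Å too short, which counts as a hit. On the nitrogen side the structure has N4-C3 at 2.30 Å. The forecast of 2.55 Å for N4-C3 was 0.25 Å too long. For scale, the ring of the product has C2-C6 at 1.50 Å at the product end of the path and N4-C3 at 1.44 Å.

How far have the bonds come at the saddle point? Charges are IAO charges and bond orders are Wiberg bond orders in the IAO basis, at B3LYP-D3(BJ)/def2-SVP. The bond order of C2-C6 at the transition state, 0.27, and that of N4-C3, 0.25, are about the same. The bonds already present in the two molecules stand at a bond order of 1.28 for C2-N7 at the transition state, a bond order of 2.46 for C6-C3 and a bond order of 2.29 for N4-N7. C2-C6 has made 28% of its change in bond order, and N4-C3 has made 24% of its change in bond order. On average the two forming bonds stand at 26% of their change in bond order. The blind forecast that the transition state would be early holds: this is an early transition state.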